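Start with what the forecaster could see, and what it could not. It had the two drawn molecules, the list of bonds that change, the method and the medium. It had no number from any calculation. You are in the same position for a moment, so look at the structures with me: partner A is `[NH2:6][CH2:3][OH:1]`, which bears O1, C3, H6 and N6, and partner B is `[H]/[N:2]=[N:7]\[H]`, which bears N2 and N7.

What has to happen? H6-N2 forms and O1-N7 forms. N6-H6 breaks and C3-O1 breaks. Count the atoms involved: H6, N6, C3, O1, N7 and N2 close a ring of six atoms at the transition state. On one side `C=N` is left, on the other `NNO`.

How did the forecaster get from there to an energy? The forecaster reasoned that a strong carbon-oxygen bond is given up while only a weak nitrogen-oxygen bond is won. It reasoned that such a cyclic transfer should carry a high barrier. And where on the path would the saddle point lie? The forecaster thought that the step runs against the energy and that the bonds between heavy atoms change most, so it expected a late transition state. For the hydrogen, the forecaster pictured a transfer somewhat past its midpoint. Even so, it guessed that the forming contact of H6 to N2 would still be a little longer than the breaking one from N6 to H6.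

Now to the calculation, geometry before energy. At the saddle point the calculation gives H6-N2 at 1.22 Å and O1-N7 at 2.01 Å and N6-H6 at 1.38 Å and C3-O1 at 2.04 Å at the transition state. For scale, the calculation has N6-H6 at 1.02 Å at the reactant end of the path and C3-O1 at 1.44 Å. The new bonds end as H6-N2 at 1.02 Å at the product end of the path and O1-N7 at 1.43 Å.

How far has each bond changed? One convention is needed here: bond orders are Wiberg bond orders in the IAO basis and charges are IAO charges, at B3LYP-D3(BJ)/def2-SVP. On that footing, H6-N2 has covered 56% of the way to its product bond order at the transition state, and N6-H6 has covered 58% of the way to its product bond order. For the two bonds to oxygen, C3-O1 has covered 62% of the way to its product bond order, while O1-N7 has covered 41% of the way to its product bond order. Over the whole ring, the four forming and breaking bonds have made 54% of their change in bond order on average. The calculation also gives a synchronicity of 0.92 at the transition state, and the path has a single stage.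

What moves along the reaction coordinate at that point? The saddle point has a single imaginary frequency of 1149i cm-1. In that motion, N6-H6 makes up 56% of the stretching of the four forming and breaking bonds in the imaginary mode, and H6-N2 makes up 42% of the stretching of the four forming and breaking bonds in the imaginary mode.

Then the energy, and again a convention comes before the number: the level is ωB97M-V/def2-TZVP//B3LYP-D3(BJ)/def2-SVP in the gas phase and the energies are given in electronic energy, unless something else is named; a barrier is counted from the separated molecules. The calculation gives a barrier of 55.6 kcal/mol in electronic energy above the separated molecules at ωB97M-V/def2-TZVP//B3LYP-D3(BJ)/def2-SVP in the gas phase. Where does the cost of reaching this geometry lie? Between the two molecules, the electronic distortion energy of partner B at B3LYP-D3(BJ)/def2-SVP in the gas phase, 4.5 kcal/mol, is smaller than that of partner A, 76.5 kcal/mol. Set against that, the calculation gives an electronic interaction energy of -38.5 kcal/mol between the two distorted partners at the transition state at B3LYP-D3(BJ)/def2-SVP in the gas phase.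

You can now go through the guesses one at a time. On the height of the climb: the blind forecast of 44.0 kcal/mol for the barrier in electronic energy above the separated molecules at ωB97M-V/def2-TZVP//B3LYP-D3(BJ)/def2-SVP in the gas phase came out 11.6 kcal/mol too low. On the place of the saddle point along the path: the blind forecast that the transition state would be late does not hold: the transition state is central. On the new bond to hydrogen: the blind forecast of 1.32 Å for H6-N2 at the transition state came out 0.10 Å too long, which counts as a hit. On the old bond to hydrogen: the forecast of 1.22 Å for N6-H6 came out 0.16 Å too short.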